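Two bonds have to be made in `O=[C:1]=[CH:7]F.Fc1cc(F)cc([CH:6]=[O:5])c1>>O=[C:1]1[C@H:7](F)[C@H:6](c2cc(F)cc(F)c2)[O:5]1`: C7-C6 and C1-O5, each joining an atom of one molecule to an atom of the other. The step drawn here, read from left to right, is a [2+2] cycloaddition of a ketene with a carbonyl compound to a beta-lactone. The ketene is fluoroketene, `O=[C:1]=[CH:7]F`. Its central carbon C1 carries two double bonds, one to C7 and one to a terminal oxygen, and has no other neighbour. C7 bears one hydrogen and one fluorine. The aldehyde, `Fc1cc(F)cc([CH:6]=[O:5])c1`, is a benzaldehyde with two fluorine atoms on its benzene ring, each meta to the ring position that holds C6. The two ring positions ortho to that carbon and the one para to it carry hydrogen. The aldehyde carbon C6 bears one hydrogen and this ring, and the aldehyde oxygen O5 is bonded to C6 alone. The new bond C7-C6 joins the fluorine-bearing carbon of the ketene to the aldehyde carbon. The new bond C1-O5 joins the central carbon of the ketene to the aldehyde oxygen. The C7-C1 bond drops to a single bond. The C6-O5 bond drops to a single bond. New in the product is a four-membered ring of O5, C1, C7 and C6, closed by a lactone group. In this ring, C1 bears the terminal oxygen as a carbonyl oxygen, C7 bears its hydrogen and fluorine, and C6 bears its hydrogen and the difluorinated benzene ring. C7 and C6 are stereocentres, each drawn with a defined configuration. Both barriers count from the separated molecules, at B3LYP-D3(BJ)/def2-SVP in the gas phase, with geometries and harmonic frequencies of that level; in this class two molecules meet at the saddle point. Vibrations keep half a quantum each even at absolute zero: the zero-point energy; its change on the way to the saddle point goes into the barrier. A correction of +1.4 kcal/mol leads from 8.1 kcal/mol in electronic energy to 9.5 kcal/mol with zero-point energy. Over 380 counted reactions of the class: a median of +1.6 kcal/mol, +1.2 kcal/mol to +1.9 kcal/mol for four in five. A margin of 0.4 kcal/mol around the electronic barrier plus 1.6 kcal/mol took in at least four in five of these reactions: keep it for a further reaction. This reaction's own sum, 9.7 kcal/mol, misses the computed 9.5 kcal/mol by 0.2 kcal/mol: inside the margin.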